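Here is today's step, so read it with care: `c1c(c[c:2]2[CH:5]CSc2c1)C(=O)c1ccccc1.c1c(cccc1)S(=O)([CH:7]=[CH2:1])=O>>c1c(S(=O)(=O)[CH:7][CH2:1][C@H:5]2CSc3[c:2]2cc(C(c2ccccc2)=O)cc3)cccc1`. The forecaster reasoned that the radical at C5 would be stabilized by delocalization into the fused arene. It reasoned that this stabilization would be lost as C5 pyramidalized and formed the new bond.

What would that do to the energy? The forecaster expected only a moderately exothermic addition, and it reasoned that the barrier would be correspondingly higher.

And the benzoyl group? The forecaster judged that it would mainly withdraw a little electron density inductively.

What about the match between the partners? The forecaster reasoned that the radical would remain mildly nucleophilic, and it expected a favorable polar match with the electron-poor alkene to lower the barrier somewhat. The forecaster judged C5 to be fairly accessible.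

You also have to ask what the barrier is counted from. The forecaster reasoned that stacking and dipolar contacts between the sulfone and the arene would bind the partners in the gas phase, and it reasoned that this binding would add to the apparent barrier. The forecaster inferred a figure for the barrier from these points.

And the new bond? The forecaster reasoned that a stabilized radical and modest exothermicity would give an early to middling transition state, with a long forming C5-C1 bond.

As drawn, the step is an addition of a carbon radical to an alkene bearing an acceptor group.

Both geometries and energies rest on OrbMol v2, a neural network potential.

Numbers mean gas-phase electronic energy, counted from the two partners' complex.

So how high is the climb? The addition needs a barrier of 12.3 kcal/mol. The blind guess of 11.0 kcal/mol for the barrier turned out 1.3 kcal/mol too low. Beside that barrier stands a -11.8 kcal/mol reaction energy from the first minimum to the last. The barrier counts from a single arrangement and conformer of the partners, and a lower one may exist.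

Now the geometry. C1-C7 is the double bond of the alkene, and C2-C5 joins the radical carbon to the ring. In the reactant you find C1-C7 measuring 1.32 Å at the path's start and C2-C5 measuring 1.39 Å at the path's start. The saddle point has a C1-C7 separation of 1.36 Å at the saddle point and C2-C5 measuring 1.44 Å in the transition structure. For the product, the calculation finds C1-C7 of length 1.48 Å at the path's end and C2-C5 measuring 1.51 Å at the path's product end. The new bond in the product shows C5-C1 measuring 1.54 Å at the product end of the path.

What about that bond at the saddle point? The computed structure has C5-C1 measuring 2.13 Å in the transition structure. The guess of 2.27 Å for C5-C1 ended up 0.14 Å too long. The potential was fitted to ωB97M-V with def2-TZVPD.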